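Which bonds change in the step `ClC(Cl)(Cl)[C:2]([O:4][C@H:8](c1ccccc1)[CH:6]=[CH2:5])=[NH:7]>>ClC(Cl)(Cl)[C:2](=[O:4])[NH:7][CH2:5]/[CH:6]=[CH:8]\c1ccccc1`, and what barrier does the calculation give for it?

N7-C5 has to be made and O4-C8 has to be broken. As drawn, from left to right, this step is a [3,3]-sigmatropic rearrangement of an allylic imidate to an amide (the Overman type).

The reactant is built around C2, which carries a trichloromethyl group, a double bond to N7 and a single bond to O4. N7 bears one hydrogen and no other substituent. O4 links C2 to C8, the stereocentre of the molecule, and C8 bears a hydrogen, a phenyl ring and the vinyl group made up of C6 and C5. C6 bears one hydrogen, and C5 is a methylene end with two hydrogens.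

Four other bonds change their order. C2-O4 rises to a double bond, and N7-C2 drops to a single bond. C8-C6 rises to a double bond, and C6-C5 drops to a single bond. The trichloromethyl group stays on C2 and the phenyl ring stays on C8. At the saddle point the six reacting atoms N7, C2, O4, C8, C6 and C5 form a ring, a chair.

The product `[O:4]=[C:2]([NH:7][CH2:5]/[CH:6]=[CH:8]\c1ccccc1)C(Cl)(Cl)Cl` is an amide. N7 now bears C2, C5 and one hydrogen, and O4 is a carbonyl oxygen on C2. The alkene C8-C6 is drawn cis, with C5 and the phenyl ring on the same side. C8, a stereocentre in the reactant, is an alkene carbon here.

On geometries from B3LYP-D3(BJ)/def2-SVP throughout: electronic energies in the gas phase, with barriers from the reactant at its lowest located minimum. The barrier of this step: 34.4 kcal/mol at B3LYP/def2-SVP; 28.4 kcal/mol at B3LYP-D3(BJ)/def2-SVP; the move, -6.0 kcal/mol. In its class, 85 steps computed alike, the same change comes to -3.4 kcal/mol in the median and to between -5.6 kcal/mol and -2.1 kcal/mol in eight of ten: this step lies under the lower end of that span. The barrier at B3LYP/def2-SVP with the class's median added came within 2.2 kcal/mol of the barrier at B3LYP-D3(BJ)/def2-SVP in eight of ten or more of these steps: allow for as much on a next step of the class. For this step the sum did not come within the allowance: 31.0 kcal/mol, 2.6 kcal/mol from its barrier at B3LYP-D3(BJ)/def2-SVP; with nothing added the two barriers lie 6.0 kcal/mol apart; this step is one of the 85 steps counted. This step's barrier is better taken from ωB97M-V/def2-TZVP, which on the same geometries gives 35.8 kcal/mol.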